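`C[C:4](C)=[C:7]=O.C[C:1]1=[CH:2]C1`

Student: What happens at the reacting atoms when these two molecules meet?

Tutor: Two methyl groups sit on C4 of the ketene, one methyl group sits on C1 of the alkene, and C2 carries a single hydrogen, as the drawing has it: `C[C:4](C)=[C:7]=O.C[C:1]1=[CH:2]C1>>C[C:4]1(C)[C:7](=O)[C@@H:2]2C[C@:1]12C`. As drawn, from left to right, this step is a [2+2] cycloaddition of a ketene with an alkene to a cyclobutanone. In the ketene, C4 is double-bonded to C7, and C7 is double-bonded to the oxygen. In the alkene, C1 and C2 share a double bond inside a three-membered ring, closed by a methylene carbon bonded to both. C4-C1 forms between the two methyl-bearing carbons. C7-C2 forms between the carbon bearing the oxygen and the carbon bearing the hydrogen. C4-C7 drops to a single bond, and C2-C1 drops to a single bond. The four-membered ring of the cyclobutanone consists of C4, C7, C2 and C1, and it shares the C2-C1 edge with the three-membered ring. The zero of every barrier is the separated molecules; the level is B3LYP-D3(BJ)/def2-SVP throughout, and the kind of energy is electronic; a solvent model enters by single points alone, on the geometries optimised in the gas phase. In the gas phase this step's barrier is 11.8 kcal/mol; in a conductor-like polarizable continuum model of acetonitrile it is 8.4 kcal/mol: a change of -3.4 kcal/mol. In the class as counted, 72 steps, eight of ten shifts lie from -5.8 kcal/mol to -1.8 kcal/mol, around a median of -3.5 kcal/mol; this step is one of the counted; it lies within that span. When a further step of the class is taken up, its barrier in the gas phase less 3.5 kcal/mol stands for the one in the conductor-like model of acetonitrile, the margin being 2.3 kcal/mol, the span's greatest distance from the median; no error of a continuum model is in that margin, only the spread of the shift; with 2.3 kcal/mol of margin on 3.5 kcal/mol, eight cases of ten share the sign of the shift, while its size runs from -5.8 kcal/mol to -1.8 kcal/mol. This step's barrier by the rule is 11.8 kcal/mol less 3.5 kcal/mol, which is 8.3 kcal/mol, while the conductor-like model of acetonitrile gives 8.4 kcal/mol; the gap, 0.1 kcal/mol, lies inside the margin; the barrier in the gas phase, left as it is, lies 3.4 kcal/mol from the value computed in the conductor-like model of acetonitrile.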